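`CC[C:2]#[N+:8][CH2-:9].C[C@@H](Br)[CH:3]=[O:1]`

An ethyl group sits on C2 of the nitrile ylide `CC[C:2]#[N+:8][CH2-:9]`, and its other end is the methylene carbon C9, bonded to N8. The partner `C[C@@H](Br)[CH:3]=[O:1]` is an aldehyde: its carbonyl carbon C3 bears one hydrogen and a neighbouring carbon with bromine and a methyl group, a stereocentre as drawn. The product side holds one molecule, `CC[C:2]1=[N:8][CH2:9][O:1][C@H:3]1[C@@H](C)Br`.

As drawn, from left to right, this step is a 1,3-dipolar cycloaddition of a nitrile ylide to a carbonyl group.

The nitrile ylide carries two formal charges, plus on N8 and minus on C9, and a carbon-nitrogen triple bond. The aldehyde is neutral, with O1 doubly bonded to C3. Two bonds are new on the product side. C2-C3 forms between the ethyl-bearing carbon and the carbonyl carbon, and C9-O1 forms between the methylene carbon and the carbonyl oxygen. No bond drawn on the left is gone altogether. C3-O1 drops to a single bond. The carbon-nitrogen triple bond of the left side is drawn as a double bond in the product, which carries no formal charges. The product's ring has five members, one of them nitrogen and one oxygen. C3 is drawn as a stereocentre on the product side.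

The level is B3LYP-D3(BJ)/def2-SVP in the gas phase, for geometries and harmonic frequencies too; throughout this class two molecules become one; for both reaction energies the reactant side's energy is taken off the product side's: a difference between the separate, relaxed molecules of the two sides. This step's reaction energy is -59.1 kcal/mol in electronic energy and -53.3 kcal/mol with zero-point energy: a correction of +5.8 kcal/mol. Zero-point energy is what vibrations hold even at absolute zero; two molecules end as one, so free motion has turned into further vibrations, and the product side holds more zero-point energy. Across all classes, over 22,029 computed steps in which two molecules become one (none larger than 28 non-hydrogen atoms), +4.5 kcal/mol is the median correction, and from +3.4 kcal/mol to +5.6 kcal/mol lie four in five; for a similar step of a class not counted here: add 4.5 kcal/mol to its electronic reaction energy; margin 1.1 kcal/mol. That count is mostly of cycloadditions, though, and a whole class of any kind can lie outside its margin. In this one class 51 steps are counted: median correction +6.0 kcal/mol, four fifths of them between +5.6 kcal/mol and +6.6 kcal/mol; this step's own correction lies inside that range. The reaction energy with zero-point energy of a further step of this class is estimated by its electronic reaction energy plus 6.0 kcal/mol, the margin being 0.6 kcal/mol, as far as that range reaches from the median; it is the correction's spread that the margin measures: how accurate the reaction energy is at this level is another matter. The coarser rule, worked on this step, gives -54.6 kcal/mol where the calculation has -53.3 kcal/mol: 1.3 kcal/mol apart, outside the coarser rule's margin of 1.1 kcal/mol. With the class's median instead, -59.1 kcal/mol plus 6.0 kcal/mol makes -53.1 kcal/mol, 0.2 kcal/mol away from the computed -53.3 kcal/mol, inside the class's margin of 0.6 kcal/mol; the nearer estimate is the class's.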